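The first thought on seeing these structures starts from the drawing itself: `c1cncc([C:3](=[O:8])[CH2:4][B:9]2OCCCO2)c1>>c1cncc([C:3]([O:8][B:9]2OCCCO2)=[CH2:4])c1`. The step drawn here, read from left to right, is a 1,3-shift of boron from carbon to oxygen in an alpha-boryl ketone. On the left, C4 is a methylene carbon joined to the carbonyl carbon C3 and to B9. C3 also bears the pyridyl ring. The boron-bearing ring of both structures has six members: one boron, two oxygens and three carbons. Reading the drawing, B9-O8 forms, B9-C4 breaks, C3-O8 drops to a single bond and C4-C3 rises to a double bond.

The forecaster pictured a cyclic transition state holding B9, C4, C3 and O8. It reasoned that the lone pair on O8 would reach toward the empty orbital on boron as the B9-C4 bond stretched. The forecaster argued that the alkoxy oxygens on boron would partly fill that orbital. It inferred that this boron would be only moderately Lewis acidic. The forecaster reasoned that this would push the barrier upward. The forecaster expected the electron-poor pyridyl ring to weaken O8 slightly as a partner and to ease the charge developing at C4. It judged that these two effects would roughly offset. The forecaster expected a strong pull from trading a boron-carbon bond for a much stronger boron-oxygen bond. It reasoned that a clearly exothermic step should keep the transition state from lying near the product. The forecaster concluded that the barrier would reflect a contest between the cost of the cyclic arrangement and that pull. The B9-C4 bond should be stretched well beyond its normal length at the transition state. The B9-O8 bond should still be long there and noticeably longer than its final value. The transition state should then sit between the two ends and near neither of them.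

The saddle point in the calculation carries a single imaginary frequency of 497i cm-1. The path has a single stage. Unless something else is named, barriers are counted from the reactant at its lowest located minimum and given in electronic energy, in the gas phase, at ωB97M-V/def2-TZVP//B3LYP-D3(BJ)/def2-SVP. Over the whole step the calculation gives a reaction energy of -8.9 kcal/mol at ωB97M-V/def2-TZVP//B3LYP-D3(BJ)/def2-SVP in the gas phase, in electronic energy, between the reactant and the product, each at its lowest located minimum. Continuum media enter next, and the barrier, counted from the reactant at its lowest located minimum, rises by 1.3 kcal/mol on the way from the gas phase into the SMD (solvation model based on density) continuum model of acetonitrile, at B3LYP-D3(BJ)/def2-SVP, in electronic energy. With the other solvent, the barrier, counted from the reactant at its lowest located minimum, moves by 0.9 kcal/mol on the way from the gas phase into the SMD (solvation model based on density) continuum model of toluene, at B3LYP-D3(BJ)/def2-SVP, in electronic energy: the two values count as about the same. Back in the gas phase, the choice of method remains to be weighed. With the saddle point and the minima on both sides kept as optimised at B3LYP-D3(BJ)/def2-SVP, the barrier in electronic energy above the reactant at its lowest located minimum in the gas phase comes to 28.5 kcal/mol at B3LYP-D3(BJ)/def2-SVP, 27.7 kcal/mol at B3LYP/6-31G(d), 29.4 kcal/mol at B3LYP-D3(BJ)/6-31G(d), 28.3 kcal/mol at ωB97X-D/def2-SVP and 27.2 kcal/mol at ωB97M-V/def2-TZVP. The blind forecast of 28.0 kcal/mol for the barrier in electronic energy above the reactant at its lowest located minimum at ωB97M-V/def2-TZVP//B3LYP-D3(BJ)/def2-SVP in the gas phase lies 0.8 kcal/mol over the calculated value and counts as a hit.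

The next question is the geometry of the saddle point, taken one bond at a time. On the breaking side, the optimised path has B9-C4 at 1.58 Å at the reactant end of the path and B9-C4 at 1.88 Å at the transition state. The forecast of 2.05 Å for B9-C4 is 0.17 Å longer than the calculated value. On the forming side, the saddle point has B9-O8 at 1.57 Å, and the path ends with B9-O8 at 1.37 Å at the product end of the path. The blind forecast of 1.75 Å for B9-O8 at the transition state is 0.18 Å longer than the calculated value.

The electronic description needs its terms defined: by bond order is meant the Wiberg bond order in the IAO basis, by charge the IAO charge, at B3LYP-D3(BJ)/def2-SVP. The atoms that exchange partners come next. Boron shows a charge of 0.50 e on B9 at the reactant end of the path and a charge of 0.55 e on B9 at the transition state. The oxygen partner shows a charge of -0.41 e on O8 at the reactant end of the path and a charge of -0.39 e on O8 at the transition state. The carbon partner shows a charge of -0.45 e on C4 at the reactant end of the path and a charge of -0.46 e on C4 at the transition state. The saddle point itself carries a bond order of 0.65 for B9-O8 and a bond order of 0.51 for B9-C4. Between the two partners of boron stand a bond order of 1.30 for C4-C3 and a bond order of 1.31 for C3-O8. The remaining question is how far the bonding has travelled at that point. B9-O8 stands at 60% of its change in bond order, and B9-C4 stands at 45% of its change in bond order. The two forming and breaking bonds have made 53% of their change in bond order on average. The blind forecast that the transition state would be central holds: the transition state is central.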